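`Fc1ccc([C:5]#[N+:6][O-:9])cc1.C/[CH:2]=[CH:3]/Br>>C[C@@H:2]1[C:5](c2ccc(F)cc2)=[N:6][O:9][C@H:3]1Br`

`Fc1ccc([C:5]#[N+:6][O-:9])cc1.C/[CH:2]=[CH:3]/C>>C[C@@H:2]1[C:5](c2ccc(F)cc2)=[N:6][O:9][C@H:3]1C`

Each of the two reactions drawn here, read from left to right, is a 1,3-dipolar cycloaddition of a nitrile oxide to an alkene.

The single change between the two structures lies on C3 of the alkene: the bromo member carries a bromine atom there, and the methyl member carries a methyl group. Everything else is common to both reactions. One partner is the same nitrile oxide in each, a linear chain in which C5 is triply bonded to N6 and N6 is bonded to O9; N6 bears the formal positive charge, O9 the formal negative charge, and C5 carries a para-fluorophenyl ring. The other partner is a trans alkene with the double bond C2-C3 and a methyl group on C2: a bromopropene in the bromo member, a butene in the methyl member. Two bonds form, C5-C2 and O9-C3. C2-C3 drops to a single bond, C5-N6 drops to a double bond, and no bond breaks as drawn. The varied group stands directly on C3, an atom that gains a bond to O9. Each product is a neutral five-membered ring running C5, C2, C3, O9, N6, with a double bond between C5 and N6, the aryl ring on C5, a methyl group on C2, and the varied group on C3. C2 and C3 are stereocentres in both products.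

Every barrier below is an electronic energy in the gas phase; at 1.0 kcal/mol or less a gap counts as too close to call; no structure is optimised anew for either level: the geometries are those of B3LYP-D3(BJ)/def2-SVP; either member's barrier starts from the separated molecules.

At M06-2X/def2-TZVP the barrier is 19.0 kcal/mol for the bromo member and 17.7 kcal/mol for the methyl member; the methyl member's is the lower by 1.3 kcal/mol.

The bromo member comes to a barrier of 15.8 kcal/mol at ωB97M-V/def2-TZVP, the methyl member to one of 14.7 kcal/mol: the two lie 1.1 kcal/mol apart, and the methyl member has the lower barrier.

From M06-2X/def2-TZVP to ωB97M-V/def2-TZVP the bromo member's barrier moves by -3.2 kcal/mol and the methyl member's by -3.0 kcal/mol; with its sign, as the methyl member's barrier less the bromo member's, the gap reads -1.3 kcal/mol and then -1.1 kcal/mol: a move of 0.2 kcal/mol.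

Across 865 counted pairs of 961 reactions in this class, the median size of a barrier's move is 3.1 kcal/mol, that of a gap's move 0.2 kcal/mol; 0.6 kcal/mol or less holds for eight of ten gaps; among the 479 pairs with a called gap at M06-2X/def2-TZVP the order is the same at ωB97M-V/def2-TZVP for 462, the other way round for none and too close to call for 17; this pair is one of those counted.

For a further pair of this class, the gap at ωB97M-V/def2-TZVP is usually found within 0.6 kcal/mol of the gap at M06-2X/def2-TZVP; a single barrier is another matter: its median move, 3.1 kcal/mol, is at least twice the gap's, 0.2 kcal/mol; the 0.6 kcal/mol comes from the spread of the gaps' moves and holds nothing of the error of either level.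

With 0.2 kcal/mol, the move of this pair's gap lies within the 0.6 kcal/mol that eight of ten keep; the methyl member has the lower barrier at M06-2X/def2-TZVP and at ωB97M-V/def2-TZVP alike: the order holds.

How often such an estimate holds was counted on some computed cases of the class; for further cases it may hold less often.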